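Look at what sits on the reacting atoms in `CC[C:6]#[N+:9][O-:1].CO[C:5]#[CH:7]>>CC[c:6]1[n:9][o:1][c:5](OC)[cH:7]1`, and you have the step in front of you. The step drawn here, read from left to right, is a 1,3-dipolar cycloaddition of a nitrile oxide to an alkyne. What does each molecule bring? `CC[C:6]#[N+:9][O-:1]` is the nitrile oxide: an ethyl group stands on C6, C6 is triple-bonded to N9, which carries a positive formal charge, and N9 holds O1, which carries a negative one. `[CH:7]#[C:5]OC` is the alkyne: C5 bears a methoxy group through its oxygen, and C7, the other end of the triple bond, bears a hydrogen. Which new bonds do you need? Two bonds form: C6-C7 joins the ethyl-bearing carbon to the hydrogen-bearing carbon, and O1-C5 joins the oxide oxygen to the methoxy-bearing carbon. What do you get? You get `CC[c:6]1[cH:7][c:5](OC)[o:1][n:9]1`, a five-membered ring of O1, N9, C6, C7 and C5 that carries no formal charge. C6-N9 and C7-C5, each drawn triple on the left, are ring bonds on the right. Barriers are told in electronic energy, at B3LYP-D3(BJ)/def2-SVP; the zero of every barrier is the separated molecules; no structure was relaxed in a solvent model: each such model acts on the gas-phase geometries as they are. This step has a barrier of 8.3 kcal/mol in the gas phase and one of 10.7 kcal/mol in a conductor-like polarizable continuum model of acetonitrile, a shift of +2.4 kcal/mol with the change of medium. Looking at all 285 counted steps of this class, the shifts centre on a median of +2.0 kcal/mol, with eight of ten inside +1.1 kcal/mol to +2.9 kcal/mol; this step is one of the counted; it lies within that span. For a further step that belongs to this class, the estimate of the barrier in the conductor-like model of acetonitrile is the value in the gas phase plus 2.0 kcal/mol, the margin being 0.9 kcal/mol, the span's greatest distance from the median; the margin speaks of the shift alone and leaves open whether the continuum model is right. On the present step 8.3 kcal/mol plus 2.0 kcal/mol comes out at 10.3 kcal/mol; the calculation in the conductor-like model of acetonitrile gives 10.7 kcal/mol, and that leaves 0.4 kcal/mol, inside the margin; had nothing been added, 2.4 kcal/mol would lie between the two.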